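`c1([nH]c2c(n[c:4](cc2)[N:3]([C:2](=[O:1])[c:7]2[cH:5]cco2)[CH3:6])c1)-c1c2ccccc2[nH]n1`

The part that moves is the bond C2-N3, between the carbonyl carbon C2 and the nitrogen N3 of this molecule: `c1([nH]c2c(n[c:4](cc2)[N:3]([C:2](=[O:1])[c:7]2[cH:5]cco2)[CH3:6])c1)-c1c2ccccc2[nH]n1`. The step is a turn around the bond from carbon to nitrogen of an N-aryl amide. O1 is the carbonyl oxygen on C2. N3 also carries the methyl group C6 and the ring carbon C4, which belongs to a fused bicycle and stands next to a ring nitrogen. C2 also carries a furan through C7, the ring carbon next to the furan oxygen, and C5 is the ring carbon on the other side of C7. Before the turn C6 stands on the side of O1, and after the turn C4 does. The answer therefore follows two atoms, C6 and C4, as they trade places around the axis C2-N3. OrbMol v2 (a neural network potential) yielded both geometries and energies.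

The forecaster saw the drawing, the kind of step and a note on the starting form, and no number. It reasoned that the starting form, with the methyl group beside O1 and the aryl group beside the furan, was the usual choice of tertiary anilides with a methyl on nitrogen, as this kept the carbonyl oxygen away from the aryl electrons, and it placed the end form above the start. It judged that penalty to be small, since the ring nitrogen next to C4 let the aryl group lie flatter, gave a weak contact between a ring hydrogen and O1, and removed one clash, while the methyl group could tolerate sitting against the furan. It put the barrier below that of simple dialkyl amides, because the electron-poor ring shared the nitrogen lone pair and the furan donated into the carbonyl, both weakening the partial double bond. Crowding in the planar start and the absence of polar stabilisation in the gas phase pointed the same way. At the top, it reasoned, the lone pair left conjugation with the carbonyl, and C2-N3 had to lengthen.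

What energy does the top of the step take, and where does the step end? Barriers start from the first minimum, as gas-phase electronic energy. The computation gives a saddle point 9.3 kcal/mol above the start. The barrier belongs to one initial conformer. On the barrier the forecaster said 13.5 kcal/mol, which is 4.2 kcal/mol too high. The step ends 1.3 kcal/mol above its start, which leaves a return barrier of 8.0 kcal/mol. On the end minus the start the forecaster named 1.5 kcal/mol, which is 0.2 kcal/mol too high. Only one of the two paths over the top was computed.

What does the axis itself do along the path? C2-N3 stands at 1.45 Å in the transition state, against 1.38 Å before the turn and 1.37 Å after the turn. For the axis at the transition state the forecast came to 1.44 Å, 0.01 Å too short. Before the turn C2-O1 is 1.21 Å, at the transition state 1.20 Å, after the turn 1.22 Å.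

What happens at the nitrogen? The total of the bond angles around N3 reads about 345° in the transition structure, against 355° before the turn and 360° after the turn. Where do the two groups on N3 stand during the turn? Before the turn the torsion O1-C2-N3-C6 is about 0°, at the transition state 78°, after the turn about 175°. The torsion angle O1-C2-N3-C4 reads -64° at the saddle, against about -155° before the turn and about -10° after the turn. At the transition state C6 and C4 straddle the carbonyl plane and lean toward O1. OrbMol v2 mimics ωB97M-V/def2-TZVPD.

Do the bonds beside the axis take part? C2-C7 turns as well on the way, and N3-C4 turns as well on the way. The twist about C2-C7 (zero when flat) reads about 10° at the saddle, against about 25° before the turn and about 40° after the turn. C2-C7 passes from 1.48 Å before the turn to 1.46 Å at the saddle point and to 1.49 Å after the turn.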